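`C/C(C1CCC1)=[C:3]1\[CH2:2][C:4](=O)[O:7]1`

Which bonds change in the step below, and what barrier does it carry? C3 carries an exocyclic double bond to a carbon that bears a methyl group and a cyclobutyl group, and its ring neighbours are C2, a methylene carbon, and O7. C4, the carbonyl carbon, stands between C2 and O7, and its carbonyl oxygen lies outside the ring. The step as drawn is `C/C(C1CCC1)=[C:3]1\[CH2:2][C:4](=O)[O:7]1>>CC(C1CCC1)=[C:3]=[CH2:2].O=[C:4]=[O:7]`. The step drawn here, read from left to right, is a loss of carbon dioxide from a 4-alkylidene beta-lactone to an allene. The reactant `C/C(=[C:3]1\[CH2:2][C:4](=O)[O:7]1)C1CCC1` holds a four-membered lactone ring made up of C3, C2, C4 and O7. Two bonds of that ring break, C2-C4 and O7-C3, and the ring opens into two molecules. C2-C3 rises to a double bond, and C4-O7 rises to a double bond. The allene `[CH2:2]=[C:3]=C(C)C1CCC1` has two adjacent double bonds at C3, and C2 is now its methylene end. The other product, `O=[C:4]=[O:7]`, has C4 with two double bonds, one to O7 and one to the former carbonyl oxygen. Electronic energies in the gas phase, barriers from the reactant at its lowest located minimum; both levels on geometries from B3LYP-D3(BJ)/def2-SVP. The barrier of this step: 45.0 kcal/mol at B3LYP-D3(BJ)/def2-SVP; 41.2 kcal/mol at B3LYP-D3(BJ)/def2-TZVP; the move, -3.8 kcal/mol. The class's own record, 60 steps computed alike: a median move of -3.6 kcal/mol, eight of ten from -4.1 kcal/mol to -2.8 kcal/mol: this step lies inside that span. In eight of ten or more of these steps the class's median, added to the barrier at B3LYP-D3(BJ)/def2-SVP, gave the barrier at B3LYP-D3(BJ)/def2-TZVP to within 0.8 kcal/mol: on a next step of the class computed alike allow for that much. With nothing added this step's barriers at B3LYP-D3(BJ)/def2-SVP and at B3LYP-D3(BJ)/def2-TZVP lie 3.8 kcal/mol apart; with the median added the sum reads 41.4 kcal/mol and misses by 0.2 kcal/mol: within the allowance. This step is one of the 60 steps counted. With the geometries unchanged, a better level, ωB97M-V/def2-TZVP, gives this step a barrier of 48.7 kcal/mol.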